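Which bonds change in the reaction drawn below, where on its path does the transition state lie, and how high is its barrier?

In the reactant `COc1ccc([C:6]2=[CH:4][C@H:9](C)[N:7]=[N:5][CH2:3]2)cc1`, a methoxyphenyl group sits on C6, a methyl group and one hydrogen sit on C9, and C3 is a methylene carbon with two hydrogens. C4 carries one hydrogen and stands between C6 and C9. N5 and N7 are bonded to each other, N5 to C3 and N7 to C9. The ring that holds the two nitrogens has six atoms, and C9 is the one stereocentre of the reactant. The reaction as drawn is `COc1ccc([C:6]2=[CH:4][C@H:9](C)[N:7]=[N:5][CH2:3]2)cc1>>COc1ccc([C:6](/[CH:4]=[CH:9]\C)=[CH2:3])cc1.[N:7]#[N:5]`. The step drawn here, read from left to right, is a retro-Diels-Alder loss of dinitrogen from a 3,6-dihydropyridazine to a diene.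

Comparing the two sides, C9-N7 and C3-N5 break, and the two nitrogens leave as dinitrogen. C4-C6 drops to a single bond. C9-C4 rises to a double bond. C6-C3 rises to a double bond. N5-N7 is double in the reactant and triple in dinitrogen. In the diene, C6 keeps the methoxyphenyl group and C9 keeps the methyl group. The atoms C4 and C6 stay bonded to each other in the diene, and so do C6 and C3. C9-N7 joins the carbon with the methyl group to N7, and C3-N5 joins the methylene carbon to N5.

Two questions stand open from this reading of the structures: where the transition state lies on the path, and how high the barrier is. For the numbers, the level is B3LYP-D3(BJ)/def2-SVP in the gas phase and the energies are given in electronic energy, unless something else is named; a barrier is counted from the minimum at the reactant end of the path. In addition, the bond orders are of Wiberg's kind, in the IAO basis. Along the path the bonds change in one stage.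

Where on the path does the transition state lie? The transition state comes at 33% of the stretch of the path in which the bonds change, and judged by how far the bond changes have come, the transition state is central. Now look at C9-N7 and C3-N5 there: at 33% of the stretch of the path in which the bonds change the electronic energy at B3LYP-D3(BJ)/def2-SVP in the gas phase is 13.2 kcal/mol above the minimum at the reactant end of the path, with C9-N7 at 1.89 Å (bond order 0.53), C3-N5 at 1.83 Å (0.59).

How high is the barrier? The step has a 13.2 kcal/mol barrier in electronic energy above the minimum at the reactant end of the path at B3LYP-D3(BJ)/def2-SVP in the gas phase. Beside it stands a 16.8 kcal/mol barrier in electronic energy above the minimum at the reactant end of the path at ωB97M-V/def2-TZVP//B3LYP-D3(BJ)/def2-SVP in the gas phase.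

Now C9-N7 and C3-N5 again: at 76% of the stretch of the path in which the bonds change the electronic energy at B3LYP-D3(BJ)/def2-SVP in the gas phase is 7.2 kcal/mol below the minimum at the reactant end of the path, with C9-N7 at 2.30 Å (bond order 0.11), C3-N5 at 2.27 Å (0.13). At 76% of that stretch the path is not yet at its end: the energy there lies 24.2 kcal/mol above the minimum at the product end of the path. The step carries a -31.4 kcal/mol reaction energy in electronic energy between the minima at the two ends of the path at B3LYP-D3(BJ)/def2-SVP in the gas phase.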